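In the reaction `Fc1ccccc1[C:2](=[CH2:4])[N-:5][N+:7]#[C:8]c1ccccc1>>Fc1ccccc1[C:2]1=[N:5][N:7]=[C:8](c2ccccc2)[CH2:4]1`, the groups at the reacting atoms can be read off the drawing: C2 carries a fluorophenyl group, with the fluorine on the ring carbon next to the point of attachment, and C8 carries an unsubstituted phenyl group. As drawn, from left to right, this step is a 1,5-electrocyclisation of an N-vinyl nitrile imine.

The reactant is a single open-chain molecule in which five atoms run in the order C4, C2, N5, N7, C8. C4 is a terminal methylene carbon with two hydrogens, joined by a double bond to C2. C2 has no hydrogen; its three partners are C4, N5 and the fluorophenyl ring. N5 has two partners, C2 and N7, and carries a formal negative charge. N7 carries a formal positive charge and is joined to C8 by a triple bond. C8 has two partners, N7 and the phenyl ring. The two formal charges sit on adjacent nitrogens, and the molecule as a whole is neutral. The chain ends C4 and C8 are unbonded in the reactant, so a bond between them closes a ring.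

One bond forms, C8-C4, and none breaks. C2-C4 drops to a single bond, and N5-C2 rises to a double bond. C8-N7, drawn as a triple bond in the reactant, is drawn as a double bond in the product. No hydrogen changes its atom, and neither aryl ring has a bond that changes. New in the product is a five-membered ring of C2, N5, N7, C8 and C4, with no formal charge on any atom and with C4 as a methylene carbon joined to both C2 and C8.

Counted from the reactant at its lowest located minimum; in this class one molecule passes through the saddle point; all at B3LYP-D3(BJ)/def2-SVP, geometries and harmonic frequencies too, as an ideal gas at 298.15 K and 1 atm. Added here are the changes in zero-point energy and thermal enthalpy and the entropy term, which is minus the temperature times the change in entropy. This reaction's barrier: 15.9 kcal/mol in electronic energy, 16.9 kcal/mol in free energy; the correction is +1.0 kcal/mol. By itself the entropy term is +2.3 kcal/mol: on one molecule's way to the saddle point, translation and nearly all rotation stay as they were. 99 reactions of the class are counted: their median correction is +0.7 kcal/mol, and four of five run from -0.1 kcal/mol to +1.2 kcal/mol; here it lies inside that range. What to try on a further reaction of the class: add 0.7 kcal/mol, allow a margin of 0.8 kcal/mol; at least four cases in five stayed inside that. Here: 15.9 kcal/mol plus 0.7 kcal/mol makes 16.6 kcal/mol, against 16.9 kcal/mol computed: 0.3 kcal/mol apart, inside the margin.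

How often such an estimate holds was counted on some computed cases of the class; for further cases it may hold less often.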